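`O=C1ON=C(c2cccs2)/C1=C/c1cc[c:3]([I:1])cc1.[Cu:2]<-1([N:4]2C(CCC2)=O)<-[n]2c(-c3cccc[n]13)cccc2`

I start with what stays put. The thiophene, the isoxazolone ring and the alkenyl link come through the step untouched, and the ring of N4 keeps its carbonyl beside that nitrogen. Here is the step, aryl iodide and copper complex: `O=C1ON=C(c2cccs2)/C1=C/c1cc[c:3]([I:1])cc1.[Cu:2]<-1([N:4]2C(CCC2)=O)<-[n]2c(-c3cccc[n]13)cccc2>>[Cu:2]<-1([c:3]2ccc(cc2)/C=C2/C(=NOC2=O)c2cccs2)([I:1])([N:4]2CCCC2=O)<-[n]2ccccc2-c2cccc[n]21`. A benzene ring carries I1 on C3, and the alkenyl link sits para to it. The isoxazolone ring bears the thiophene on the carbon next to its nitrogen. At the start Cu2 bears bipyridine and a deprotonated pyrrolidinone. In the drawing Cu2-C3 and Cu2-I1 form while C3-I1 breaks. The step is the cleavage of an aryl-halogen bond at a neutral copper complex, an oxidative addition. At the start the two molecules form a single complex. The source of both energies and geometries is OrbMol v2, a neural network potential. At the start the aryl halide lies beside the complex and is not bound to Cu2, so the barrier holds its whole approach. My notes also hold this: the complex was taken as a singlet throughout.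

The forecaster saw the structures, the type of step, the method and a remark on the start, and no number. The forecaster took the copper for an electron-rich, low-valent centre, pushed by the anionic nitrogen N4 and by the bipyridine, which also took some density back, and judged it nucleophilic enough to attack the carbon-iodine bond, though leaving that low-valent state stayed costly. It saw the para alkenyl group, tied to the electron-poor isoxazolone ring, as an acceptor that would take up charge flowing into the breaking bond, and iodine as a weak bond partner and a good leaving group. It pictured a single concerted insertion, with Cu2 reaching C3 while I1 swung toward the metal. Some attraction of the bound encounter pair had to be given up and the bent geometry at copper cost energy, so it settled on a moderate barrier. The product looked like a crowded copper species, only modestly helped by its strong aryl bond and anionic donors, and it called the step uphill. It reasoned that an uphill step suggested a late saddle, with Cu2-C3 already near bonding length and C3-I1 well stretched.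

Now I open the calculation. OrbMol v2 approximates ωB97M-V/def2-TZVPD; a small network taught at this level on like steps corrected its electronic energies. The electronic energies hold no zero-point energy. Barriers are counted from the starting form, in gas-phase electronic energy, except where stated. I find a saddle point 31.1 kcal/mol above the start in electronic energy. Just one starting conformer and arrangement of the partners was followed. The guess of 23.0 kcal/mol for the barrier in electronic energy turned out 8.1 kcal/mol too low. Next I read 29.6 kcal/mol as the free energy of activation at 298 K and one atmosphere (Grimme's treatment of low modes). Thermal terms stem from the potential without the correction. And where does the step finish? The step ends 26.6 kcal/mol above its start in electronic energy. In free energy at 298 K, the end minus the start is 24.0 kcal/mol. On end minus start in electronic energy the forecaster gave 8.0 kcal/mol, which is 18.6 kcal/mol too low.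

Now I go through the bonds, one at a time. How far does iodine get from carbon? In the first minimum C3-I1 is 2.09 Å, at the saddle point 2.42 Å, in the second minimum 3.03 Å. On C3-I1 in the transition state the forecaster offered 2.38 Å, which is 0.04 Å too short. And how far along is the new bond to carbon? At the transition state Cu2-C3 is 2.01 Å, in the second minimum 1.90 Å. On Cu2-C3 in the transition structure the forecaster named 2.02 Å, which is 0.01 Å too long. What about the iodine on copper? Cu2-I1 is 2.52 Å at the saddle and 2.49 Å in the second minimum. And the nitrogen that stays on the metal? At the saddle point Cu2-N4 is 1.96 Å, in the second minimum 1.90 Å. Last, I check the angles at Cu2. The angle C3-Cu2-I1 is 63° at the saddle and 86° in the second minimum. At the transition state the angle N4-Cu2-C3 is 92°, in the second minimum 84°. I put my pencil down here. Only this step of the cycle was computed. One nitrogen of the chelating ligand is held only loosely by copper once this step has ended.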